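Which bonds have to be made and broken between the labelled atoms of `CC(=O)[C:5]#[N+:7][O-:9].CCC[CH:4]=[CH2:1]>>CCC[C@H:4]1[O:9][N:7]=[C:5](C(C)=O)[CH2:1]1`?

The step drawn here, read from left to right, is a 1,3-dipolar cycloaddition of a nitrile oxide to an alkene.

Two bonds form: C5-C1 and O9-C4. In the reactants, C5 and O9 stand in one molecule, C1 and C4 in the other. No bond between the labelled atoms breaks outright: every pair joined on the left stays joined on the right. C5-N7, a triple bond as drawn, drops to a double bond. C1-C4, a double bond as drawn, drops to a single bond. N7-O9 is drawn as a single bond on both sides.

What are the two molecules? The nitrile oxide is `CC(=O)[C:5]#[N+:7][O-:9]`, a neutral molecule in which C5 is triply bonded to N7 and N7 carries O9. The formal positive charge stands on N7, the formal negative charge on O9. The alkene is `[CH2:1]=[CH:4]CCC`, an unbranched chain of five carbons with its double bond at the end of the chain, between C1 and C4.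

What does each reacting atom bear? C5 bears an acetyl group, joined through its carbonyl carbon, and no hydrogen. N7 and O9 bear no substituent. C1 is a methylene end with two hydrogens. C4 bears one hydrogen and a propyl group.

Which end meets which? The carbon end of the nitrile oxide, C5, meets the methylene end, C1. The oxygen end, O9, meets C4, the alkene carbon that bears the propyl group.

What comes out? The product is `CCC[C@@H:4]1[CH2:1][C:5](C(C)=O)=[N:7][O:9]1`, with a ring of five atoms that runs from C4 through O9, N7, C5 and C1 back to C4. The formal charges on N7 and O9 are gone. The acetyl group stays on C5 and the propyl group on C4. C1 remains a methylene group, now a member of the ring. C4 now carries four different substituents and is drawn as a stereocentre with one configuration.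

And on the way there? At the saddle point, C5, C1, C4, O9 and N7 form a ring of five atoms.

How far a bond has come means the share that it has made of its change in Wiberg bond order between the path's two ends; energies are electronic, at B3LYP-D3(BJ)/def2-SVP, in the gas phase, counted from the complex of the two partners. The barrier comes to 10.5 kcal/mol, the reaction energy to -43.1 kcal/mol. The saddle point has C5-C1 at 2.21 Å (bond order 0.26) and O9-C4 at 2.62 Å (bond order 0.14).

The 1,461 steps of its class, computed alike, have a median of 26% for how far the two forming bonds have come at the saddle point, and eight of ten lie between 21% and 31%; here it is 21% on the mean: this step lies at the lower edge of that span. Halved at the median of their reaction energies, -34.6 kcal/mol, these steps show a median of 24% at the saddle points of the more downhill half and of 29% in the other half: in this class the bonds have come less far at the saddle points of the more downhill steps; this step is of the more downhill half. Beside two other classes computed alike, from the most downhill on, each with its median reaction energy and the median of how far the bonds have come at its saddle points: this step's class, 1,461 steps: -34.6 kcal/mol, 26%; a 1,3-dipolar cycloaddition of an azide to an alkene, 434 steps: -21.0 kcal/mol, 35%; a loss of carbon dioxide from a 1,3,4-oxathiazol-2-one to a nitrile sulfide, 44 steps: +8.6 kcal/mol, 62%. On the same geometries the more reliable ωB97M-V/def2-TZVP gives this step a reaction energy of -51.8 kcal/mol. At ωB97M-V/def2-TZVP the median reaction energy for this step's class would be about -45 kcal/mol in place of -34.6 kcal/mol. At ωB97M-V/def2-TZVP the median reaction energy for the loss of carbon dioxide from a 1,3,4-oxathiazol-2-one to a nitrile sulfide would be about +18 kcal/mol in place of +8.6 kcal/mol.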